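`c1cc(-c2ccoc2)[n:2][c:9]([N:4]=[N+:5]=[N-:8])c1>>c1cc(-c2ccoc2)[n:2]2[n:8][n:5][n:4][c:9]2c1`

`O=C(c1ccc[c:9]([N:4]=[N+:5]=[N-:8])[n:2]1)C(F)(F)F>>O=C(c1ccc[c:9]2[n:4][n:5][n:8][n:2]12)C(F)(F)F`

The two reactions drawn here belong to one class: read from left to right, each is an azide-tetrazole ring closure.

Same in both: a six-membered pyridine ring with an azide on C9, the ring carbon bonded to the ring nitrogen N2. The azide chain runs from C9 through N4 and N5 to N8, with a formal plus charge on N5 and a formal minus charge on N8. The 3-furyl member and the trifluoroacetyl member share these labels.

Bond changes, written once for both: the chain end N8 bonds to the ring nitrogen. N2-N8 forms, and nothing breaks as drawn. C9-N4 gains double-bond character. N5-N8 becomes a bond of the new ring.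

The one changed group sits on the other ring carbon bonded to N2, on the far side of N2 from C9. The three remaining ring carbons carry hydrogen. In the 3-furyl member that position holds a 3-furyl group, a five-membered furan ring attached through a carbon. In the trifluoroacetyl member it holds a trifluoroacetyl group, attached through its carbonyl carbon, which also bears a trifluoromethyl group. Either way, the group stands next to N2, an atom that gains a bond, and on no reacting atom itself.

Each product has a five-membered ring of four nitrogens and one carbon, fused to the six-membered ring and drawn with no formal charges. The two rings share N2 and C9. The changed group stays on its ring carbon, next to N2.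

The numbers compared are electronic energies in the gas phase; at 1.0 kcal/mol or less a gap counts as too close to call; the energies at both levels rest on the geometries optimised at B3LYP-D3(BJ)/def2-SVP; both members' barriers are counted from the reactant at its lowest located minimum.

The 3-furyl member comes to a barrier of 22.8 kcal/mol at M06-2X/def2-TZVP, the trifluoroacetyl member to one of 26.3 kcal/mol; between the two lies a gap of 3.5 kcal/mol, the 3-furyl member being the lower.

The 3-furyl member's barrier stands at 19.5 kcal/mol and the trifluoroacetyl member's at 22.9 kcal/mol at ωB97M-V/def2-TZVP: the 3-furyl member has the lower one, by 3.4 kcal/mol.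

Set against M06-2X/def2-TZVP, ωB97M-V/def2-TZVP moves the 3-furyl member's barrier by -3.3 kcal/mol and the trifluoroacetyl member's by -3.4 kcal/mol; taken as the trifluoroacetyl member's barrier less the 3-furyl member's, the gap is +3.5 kcal/mol at M06-2X/def2-TZVP and +3.4 kcal/mol at ωB97M-V/def2-TZVP, a move of 0.1 kcal/mol.

Across 424 counted pairs of 368 reactions in this class, barriers move by 3.5 kcal/mol in the median, gaps by 0.1 kcal/mol, each taken without its sign; in eight of ten pairs the gap moves by 0.1 kcal/mol at most; among the 58 pairs with a called gap at M06-2X/def2-TZVP the order is the same at ωB97M-V/def2-TZVP for 51, the other way round for none and too close to call for 7; this pair is one of those counted.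

For a further pair of this class, take the gap at M06-2X/def2-TZVP as the estimate of the gap at ωB97M-V/def2-TZVP, usually to within 0.1 kcal/mol; a barrier by itself moves by 3.5 kcal/mol in the median, at least twice as far as a gap (0.1 kcal/mol); these numbers are on the change of level alone, not on how true either level is.

For this pair the gap's move is 0.1 kcal/mol: within the 0.1 kcal/mol of eight in ten; and the order stands: the lower barrier is the 3-furyl member's at M06-2X/def2-TZVP and at ωB97M-V/def2-TZVP.

How often such an estimate holds was counted on some computed cases of the class; for further cases it may hold less often.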